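How high is the barrier of the step below, and how far does that number differ from one level of theory to the next?

The reactant `Clc1ccc(-c2cccc([C:4]3=[CH:2][C:9](=[O:6])[C:1](=[O:8])[O:7]3)c2)cc1` is built around a five-membered ring of O7, C1, C9, C2 and C4. C1 sits between the ring oxygen O7 and C9 and carries the exocyclic oxygen O8. C9 carries O6, so the two carbonyl groups stand side by side. C2 bears the only hydrogen of the ring, and C4, joined to O7, bears the biaryl group with the chlorine on its outer ring. The step as drawn is `Clc1ccc(-c2cccc([C:4]3=[CH:2][C:9](=[O:6])[C:1](=[O:8])[O:7]3)c2)cc1>>Clc1ccc(-c2cccc([C:4]([CH:2]=[C:9]=[O:6])=[O:7])c2)cc1.[C-:1]#[O+:8]`. The step drawn here, read from left to right, is a loss of carbon monoxide from a furan-2,3-dione to an alpha-oxoketene.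

Two bonds break, O7-C1 and C1-C9, and these are the two bonds that hold C1 in the ring. C1 leaves with O8 as `[C-]#[O+]`. The open chain that remains is `[O:6]=[C:9]=[CH:2][C:4](=[O:7])c1cccc(-c2ccc(Cl)cc2)c1`. In it O7-C4 rises to a double bond, C2-C4 drops to a single bond and C9-C2 rises to a double bond, while the biaryl group stays on C4.

The drawing alone gives no height for the saddle point between these two sides. The saddle point and the minima on both sides were optimised at B3LYP-D3(BJ)/def2-SVP, and every other level here is a single point on those geometries. What does going to each of those levels do to the barrier? What does each barrier then come to? And what are the reaction energies? Energies are given in electronic energy at B3LYP-D3(BJ)/def2-SVP in the gas phase, unless something else is named, and a barrier is counted from the reactant at its lowest located minimum.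

The shifts come now, and the opening comparison keeps the basis set of the geometry's level. Set against B3LYP-D3(BJ)/def2-SVP, B3LYP/def2-SVP//B3LYP-D3(BJ)/def2-SVP moves the barrier, counted from the reactant at its lowest located minimum, by 0.3 kcal/mol, which counts as about the same, both in electronic energy in the gas phase. Next comes a level with another functional and another basis set. Set against B3LYP-D3(BJ)/def2-SVP, M06-2X/6-31G(d)//B3LYP-D3(BJ)/def2-SVP raises the barrier, counted from the reactant at its lowest located minimum, by 2.5 kcal/mol, both in electronic energy in the gas phase. The remaining two levels each pair a further functional with a further basis set. Set against B3LYP-D3(BJ)/def2-SVP, ωB97M-V/def2-TZVP//B3LYP-D3(BJ)/def2-SVP moves the barrier, counted from the reactant at its lowest located minimum, by 0.3 kcal/mol, which counts as about the same, both in electronic energy in the gas phase. Set against B3LYP-D3(BJ)/def2-SVP, ωB97X-D/6-311+G(d,p)//B3LYP-D3(BJ)/def2-SVP moves the barrier, counted from the reactant at its lowest located minimum, by 0.9 kcal/mol, which counts as about the same, both in electronic energy in the gas phase.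

Now the barriers themselves, in the same order of levels, with B3LYP-D3(BJ)/6-31G(d) added as a further basis set on the functional of the geometry's level. On the geometries optimised at B3LYP-D3(BJ)/def2-SVP, the saddle point's and those of the minima on both sides, the barrier in electronic energy above the reactant at its lowest located minimum in the gas phase comes to 28.5 kcal/mol at B3LYP-D3(BJ)/def2-SVP, 28.8 kcal/mol at B3LYP/def2-SVP, 27.5 kcal/mol at B3LYP-D3(BJ)/6-31G(d), 31.0 kcal/mol at M06-2X/6-31G(d), 28.2 kcal/mol at ωB97M-V/def2-TZVP and 29.4 kcal/mol at ωB97X-D/6-311+G(d,p).

The same levels can be asked about the two ends of the step, the reactant on one side and the open chain with carbon monoxide on the other.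

For the pair of levels on the basis set of the geometry, the calculation arrives at a 22.5 kcal/mol reaction energy in electronic energy between the separate, relaxed molecules of the two sides at B3LYP-D3(BJ)/def2-SVP in the gas phase and a 19.5 kcal/mol reaction energy in electronic energy between the separate, relaxed molecules of the two sides at B3LYP/def2-SVP//B3LYP-D3(BJ)/def2-SVP in the gas phase. The next pair of entries is a 22.6 kcal/mol reaction energy in electronic energy between the separate, relaxed molecules of the two sides at B3LYP-D3(BJ)/6-31G(d)//B3LYP-D3(BJ)/def2-SVP in the gas phase and a 20.1 kcal/mol reaction energy in electronic energy between the separate, relaxed molecules of the two sides at M06-2X/6-31G(d)//B3LYP-D3(BJ)/def2-SVP in the gas phase. The remaining two entries are a 14.3 kcal/mol reaction energy in electronic energy between the separate, relaxed molecules of the two sides at ωB97M-V/def2-TZVP//B3LYP-D3(BJ)/def2-SVP in the gas phase and a 15.9 kcal/mol reaction energy in electronic energy between the separate, relaxed molecules of the two sides at ωB97X-D/6-311+G(d,p)//B3LYP-D3(BJ)/def2-SVP in the gas phase.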